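`O=[C:6]=[CH:5]Cl.CC(C)=[C:9]=[O:7]`

C5 of `O=[C:6]=[CH:5]Cl` carries a chlorine and a hydrogen, and its neighbour C6 is the ketene carbon that bears the oxygen. In `CC(C)=[C:9]=[O:7]` the ketene carbon C9 is bonded to O7 and to a carbon with two methyl groups. The reaction as drawn joins the two: `O=[C:6]=[CH:5]Cl.CC(C)=[C:9]=[O:7]>>CC(C)=[C:9]1[C@@H:5](Cl)[C:6](=O)[O:7]1`. The step drawn here, read from left to right, is a [2+2] cycloaddition of two ketenes to a 4-alkylidene beta-lactone (the diketene type).

Two bonds form, C5-C9 and C6-O7. C5-C6 drops to a single bond, and so does C9-O7. The product holds a four-membered ring. In that ring C6 keeps its carbonyl oxygen, C5 keeps the chlorine, and C9 ends with a double bond to the carbon bearing the methyl groups.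

The forecaster pictured C5 attacking C9 as the leading interaction and expected C6-O7 to close later. It reasoned that the chlorine on C5 would make that carbon a weaker nucleophile. The two methyl groups should push density toward C9 and make it a poorer electrophile. Both effects should raise the barrier. The approach needed to reach O7 was thought to cost distortion as well. For the reaction energy the forecaster reasoned that losing two ketene units would be strongly exothermic in itself. It expected the four-membered ring and the exocyclic double bond to pay back part of that gain. The step should still be clearly downhill.

How high is the saddle point? Unless something else is named, an energy here is an electronic energy at ωB97M-V/def2-TZVP on geometries from B3LYP-D3(BJ)/def2-SVP in the gas phase, and a barrier is counted from the separated molecules. The calculation gives the step a barrier in electronic energy above the separated molecules at ωB97M-V/def2-TZVP//B3LYP-D3(BJ)/def2-SVP in the gas phase that comes to 19.3 kcal/mol. The blind forecast of 26.0 kcal/mol for the barrier in electronic energy above the separated molecules at ωB97M-V/def2-TZVP//B3LYP-D3(BJ)/def2-SVP in the gas phase came out 6.7 kcal/mol too high.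

One saddle point can carry more than one number. Here the step shows a barrier in electronic energy above the complex of the two partners at ωB97M-V/def2-TZVP//B3LYP-D3(BJ)/def2-SVP in the gas phase that comes to 23.1 kcal/mol. Counted from the complex of the two partners the barrier in electronic energy at B3LYP-D3(BJ)/def2-SVP in the gas phase is 5.7 kcal/mol higher than counted from the separated molecules. Keep basis-set superposition in mind: with a double-zeta basis, partners that sit close use each other's basis functions, so the complex and the saddle point both come out a few kcal/mol too low relative to the separated molecules.

The geometries can stay while the method changes. With the saddle point and the minima on both sides kept as optimised at B3LYP-D3(BJ)/def2-SVP, the barrier in electronic energy above the separated molecules in the gas phase comes to 16.5 kcal/mol at B3LYP-D3(BJ)/def2-SVP, 18.7 kcal/mol at M06-2X/6-31G(d), 21.3 kcal/mol at ωB97X-D/6-311+G(d,p), 20.2 kcal/mol at ωB97X-D/def2-SVP and 19.3 kcal/mol at ωB97M-V/def2-TZVP. Each of these values can then be read as a shift. Set against B3LYP-D3(BJ)/def2-SVP, M06-2X/6-31G(d)//B3LYP-D3(BJ)/def2-SVP raises the barrier, counted from the separated molecules, by 2.1 kcal/mol, both in electronic energy in the gas phase. In the same way, set against B3LYP-D3(BJ)/def2-SVP, ωB97X-D/6-311+G(d,p)//B3LYP-D3(BJ)/def2-SVP raises the barrier, counted from the separated molecules, by 4.8 kcal/mol, both in electronic energy in the gas phase. Finally, set against B3LYP-D3(BJ)/def2-SVP, ωB97X-D/def2-SVP//B3LYP-D3(BJ)/def2-SVP raises the barrier, counted from the separated molecules, by 3.7 kcal/mol, both in electronic energy in the gas phase.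

The path leads on to the product. The step delivers a -33.8 kcal/mol reaction energy in electronic energy between the minima at the two ends of the path at ωB97M-V/def2-TZVP//B3LYP-D3(BJ)/def2-SVP in the gas phase. The calculation also returns a -32.0 kcal/mol reaction energy in electronic energy between the minima at the two ends of the path at B3LYP-D3(BJ)/def2-SVP in the gas phase. The step comes with a -37.7 kcal/mol reaction energy in electronic energy between the separate, relaxed molecules of the two sides at ωB97M-V/def2-TZVP//B3LYP-D3(BJ)/def2-SVP in the gas phase. The blind forecast of -18.0 kcal/mol for the reaction energy in electronic energy between the separate, relaxed molecules of the two sides at ωB97M-V/def2-TZVP//B3LYP-D3(BJ)/def2-SVP in the gas phase came out 19.7 kcal/mol too high.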